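`C[C:3]1=[C:4](Cl)[CH2:5][S:8](=O)(=O)[CH2:9]1>>C[C:3]([C:4](Cl)=[CH2:5])=[CH2:9].O=[S:8]=O`

`C[C:3]1=[C:4](F)[CH2:5][S:8](=O)(=O)[CH2:9]1>>C[C:3]([C:4](F)=[CH2:5])=[CH2:9].O=[S:8]=O`

As drawn, from left to right, either reaction is a cheletropic loss of sulfur dioxide from a 3-sulfolene to a diene.

One atom on C4 separates the two structures: the chloro member carries chlorine there, and the fluoro member carries fluorine. In both members the reactant is a five-membered ring of C3, C4, C5, S8 and C9. C3 and C4 share the ring's double bond, C3 bears a methyl group, and S8 bears two oxygen atoms. In each reaction two bonds break, C5-S8 and C9-S8, and S8 leaves the ring. C5-C4 rises to a double bond, C3-C9 rises to a double bond, and C4-C3 drops to a single bond. The changed group stands on C4, which is bonded directly to C5, an atom that loses its bond to S8. The products are sulfur dioxide and an open-chain diene that keeps the methyl group on C3 and the halogen on C4.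

Gaps of 1.0 kcal/mol or less are left uncalled; electronic energy and the gas phase hold for every barrier here; no structure is optimised anew for either level: the geometries are those of B3LYP-D3(BJ)/def2-SVP; either member's barrier starts from the reactant at its lowest located minimum.

The chloro member's barrier stands at 21.4 kcal/mol and the fluoro member's at 20.0 kcal/mol at B3LYP-D3(BJ)/def2-SVP, a gap of 1.4 kcal/mol with the fluoro member as the lower.

At B3LYP-D3(BJ)/def2-TZVP the calculation gives 27.2 kcal/mol for the chloro member and 25.7 kcal/mol for the fluoro member; the fluoro member's is the lower by 1.5 kcal/mol.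

Between B3LYP-D3(BJ)/def2-SVP and B3LYP-D3(BJ)/def2-TZVP the two barriers move by +5.8 kcal/mol (the chloro member) and +5.7 kcal/mol (the fluoro member); the gap between the two, counted as the fluoro member's barrier less the chloro member's, changes from -1.4 kcal/mol to -1.5 kcal/mol, by 0.1 kcal/mol.

For the 397 pairs counted in this class, which 293 reactions make up, the sizes of the moves have these medians: 5.1 kcal/mol for a barrier, 0.5 kcal/mol for a gap; for eight of ten gaps the move is 1.2 kcal/mol or less; the order that is called at B3LYP-D3(BJ)/def2-SVP, in 225 pairs, stands at B3LYP-D3(BJ)/def2-TZVP in 183, is turned round in none and is too close to call in 42; this pair is one of those counted.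

With a further pair of the class in view, take the gap at B3LYP-D3(BJ)/def2-SVP as the estimate of the gap at B3LYP-D3(BJ)/def2-TZVP, usually to within 1.2 kcal/mol; a barrier by itself moves by 5.1 kcal/mol in the median, at least twice as far as a gap (0.5 kcal/mol); the 1.2 kcal/mol comes from the spread of the gaps' moves and holds nothing of the error of either level.

With 0.1 kcal/mol, the move of this pair's gap lies within the 1.2 kcal/mol that eight of ten keep; and the order stands: the lower barrier is the fluoro member's at B3LYP-D3(BJ)/def2-SVP and at B3LYP-D3(BJ)/def2-TZVP.

How often such an estimate holds was counted on some computed cases of the class; for further cases it may hold less often.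

With the geometries unchanged, a better level, ωB97M-V/def2-TZVP, gives barriers of 35.5 kcal/mol for the chloro member and 33.9 kcal/mol for the fluoro member.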